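The drawn reactant `COc1cccc([C:7]2=[C:1](C#N)[C@H:4]3O[C@@H:6]2[CH:5]=[CH:8]3)c1` is a bicycle with an oxygen atom between the bridgehead carbons C4 and C6. Each bridgehead carries one hydrogen. Two further bridges of two carbons join C4 to C6. One holds a double bond between C1 and C7, with the cyano group on C1 and the methoxyphenyl group on C7. C1 is bonded to C4, and C7 to C6. The other holds a double bond between C5 and C8 and bears only hydrogens, with C8 bonded to C4 and C5 to C6. The bridge with hydrogens alone is the less substituted one; the bridge with the cyano and aryl groups is the more substituted one.

The ring can split in two ways. If C4-C8 and C6-C5 break, the bare bridge leaves as acetylene, and the oxygen, C4, C1, C7 and C6 remain as a furan carrying the aryl and cyano groups: `COc1cccc([C:7]2=[C:1](C#N)[C@H:4]3O[C@@H:6]2[CH:5]=[CH:8]3)c1>>COc1cccc(-[c:7]2[c:1](C#N)[cH:4]o[cH:6]2)c1.[CH:8]#[CH:5]`. If C4-C1 and C6-C7 break, the substituted bridge leaves as an alkyne with the aryl group at one end and the cyano group at the other, and the oxygen, C4, C8, C5 and C6 remain as unsubstituted furan: `COc1cccc([C:7]2=[C:1](C#N)[C@H:4]3O[C@@H:6]2[CH:5]=[CH:8]3)c1>>COc1cccc([C:7]#[C:1]C#N)c1.o1[cH:4][cH:8][cH:5][cH:6]1`. Each path breaks two bonds to the bridgeheads and forms none as drawn.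

The forecaster reasoned that the gain from the furan formed on either path would roughly cancel. It thought that bare acetylene would bring no conjugation to its developing triple bond. The forecaster argued that bonds to the carbons bearing the cyano and aryl groups would be weaker. It reasoned that their partial cleavage would be stabilized by delocalization into those groups. It expected the emerging triple bond of the aryl cyano alkyne to be conjugated at both ends. The forecaster expected that the loss of more substituted bridge would have the lower barrier and that the gap would be clear.

Energies are given in electronic energy at ωB97M-V/def2-TZVP//B3LYP-D3(BJ)/def2-SVP in the gas phase, unless something else is named, and a barrier is counted from the reactant at its lowest located minimum. On the order of the two paths, the blind forecast that the loss of more substituted bridge path would have the lower barrier holds: the barrier in electronic energy above the reactant at its lowest located minimum at ωB97M-V/def2-TZVP//B3LYP-D3(BJ)/def2-SVP in the gas phase on the loss of less substituted bridge path, 43.6 kcal/mol, is higher than that on the loss of more substituted bridge path, 40.9 kcal/mol. For the size of the gap, the blind forecast of 7.0 kcal/mol for the gap by which the loss of more substituted bridge path would lie below the other, both barriers taken in electronic energy above the reactant at its lowest located minimum at ωB97M-V/def2-TZVP//B3LYP-D3(BJ)/def2-SVP in the gas phase, came out 4.3 kcal/mol too large. Side by side, the barrier in electronic energy above the reactant at its lowest located minimum at ωB97M-V/def2-TZVP//B3LYP-D3(BJ)/def2-SVP in the gas phase of the loss of less substituted bridge path lies 2.7 kcal/mol above that of the loss of more substituted bridge path. The loss of more substituted bridge path is favoured over the loss of less substituted bridge path, of the paths computed.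

For the bonds that break, by bond order is meant the Wiberg bond order in the IAO basis, by charge the IAO charge, at B3LYP-D3(BJ)/def2-SVP. On the path that releases acetylene, C4-C8 has made 60% of its change in bond order at the transition state of the loss of less substituted bridge path, and C6-C5 has made 62% of its change in bond order. C6-C5 and C4-C8 are about equally far along at the transition state of the loss of less substituted bridge path. On the path that releases the alkyne, C4-C1 has made 67% of its change in bond order at the transition state of the loss of more substituted bridge path, and C6-C7 has made 54% of its change in bond order. The transition state is late in both paths.

Next come the charges at the saddle points. At the carbons of the departing bridge, the acetylene path shows a charge of -0.21 e on C5 at the transition state of the loss of less substituted bridge path and a charge of -0.21 e on C8. The alkyne path shows a charge of -0.01 e on C7 at the transition state of the loss of more substituted bridge path and a charge of -0.13 e on C1. At the bridgeheads, the two paths are about the same in the charge on C4 and the charge on C6, all at the transition state.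

The product side comes next: the reaction energy in electronic energy between the separate, relaxed molecules of the two sides at ωB97M-V/def2-TZVP//B3LYP-D3(BJ)/def2-SVP in the gas phase on the loss of more substituted bridge path, 18.6 kcal/mol, is lower than that on the loss of less substituted bridge path, 19.8 kcal/mol. The method behind the geometries also gives the two barriers. The barrier in electronic energy above the reactant at its lowest located minimum at B3LYP-D3(BJ)/def2-SVP in the gas phase on the loss of less substituted bridge path, 39.9 kcal/mol, is higher than that on the loss of more substituted bridge path, 34.2 kcal/mol.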